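In `C[C:3]1=[CH:9][CH:6]=[C:8](C)[CH2:4][S:2](=O)(=O)[CH2:10]1>>C[C:3](/[CH:9]=[CH:6]\[C:8](C)=[CH2:4])=[CH2:10].O=[S:2]=O`, two bonds have to break: C4-S2 and C10-S2. No pair of unbonded atoms becomes joined. Within the carbon skeleton, C3-C10 rises to a double bond, C4-C8 rises to a double bond and C6-C9 rises to a double bond, while C8-C6 drops to a single bond and C9-C3 drops to a single bond. The step drawn here, read from left to right, is a cheletropic loss of sulfur dioxide from a 2,7-dihydrothiepine 1,1-dioxide to a hexa-1,3,5-triene whose middle double bond is cis along the chain.

The ring of `C[C:3]1=[CH:9][CH:6]=[C:8](C)[CH2:4][S:2](=O)(=O)[CH2:10]1` has seven members. S2 carries two oxygen atoms and is bonded to the methylene carbons C4 and C10. C10 is bonded to C3, C4 is bonded to C8, and each of C3 and C8 bears a methyl group. C3 is doubly bonded to C9, C8 is doubly bonded to C6, and C9 and C6 are joined by a single bond. Read from S2 in either direction, the ring shows the same sequence of atoms and groups, so the drawing alone makes no difference between C4-S2 and C10-S2. S2 leaves with both its oxygen atoms as `O=S=O`, and the carbon atoms remain as the chain `[CH2:10]=[C:3](C)/[CH:9]=[CH:6]\[C:8](=[CH2:4])C`, with the methyl groups still on C3 and C8. What the drawing leaves open is the course of the breaking bonds, the place of the transition state on the path and the height of the barrier.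

Throughout, barriers are counted from the minimum at the reactant end of the path; unless something else is named they are given in electronic energy, in the gas phase, at B3LYP-D3(BJ)/def2-SVP. Further, bond orders are Wiberg bond orders in the IAO basis and charges are IAO charges.

Along the path, the atoms to look at are S2, C4 and C10: 2% of the way along the stretch of the path in which the bonds change the electronic energy at B3LYP-D3(BJ)/def2-SVP in the gas phase lies 6.7 kcal/mol above the minimum at the reactant end of the path; C4-S2 measures 1.83 Å (bond order 0.73), C10-S2 measures 1.96 Å (0.65). Do C4-S2 and C10-S2 change together or one after the other? Along the path C10-S2 changes before C4-S2. C10-S2 has made half of its change by 35% of the stretch of the path in which the bonds change, and C4-S2 has made half of its change by 56% of that stretch. Along the path the bonds change in one stage.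

Where does the transition state lie? The transition state lies at 53% of the stretch of the path in which the bonds change. How high does it stand? The step has a barrier above the minimum at the reactant end of the path, in electronic energy at B3LYP-D3(BJ)/def2-SVP in the gas phase that comes to 22.0 kcal/mol. Beside it stands a barrier above the minimum at the reactant end of the path, in electronic energy at ωB97M-V/def2-TZVP//B3LYP-D3(BJ)/def2-SVP in the gas phase that comes to 38.9 kcal/mol. How far have the bond changes come at this saddle point? Judged by how far the bond changes have come at the transition state, 60% on average (under 40% early, over 60% late), the transition state is central; the per cent of the stretch says where it lies on the way, which is another measure. Which of the two breaking bonds has come further there? At the transition state, C4-S2 is less advanced than C10-S2.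

Beyond the transition state, the bonds to look at remain C4-S2 and C10-S2: 75% of the way along the stretch of the path in which the bonds change the electronic energy at B3LYP-D3(BJ)/def2-SVP in the gas phase lies 18.9 kcal/mol above the minimum at the reactant end of the path; C4-S2 measures 2.43 Å (bond order 0.20), C10-S2 measures 2.75 Å (0.06). Here, the point at 75% of that stretch is not the path's end: its energy stands 5.9 kcal/mol above the minimum at the product end of the path. The step as a whole has a reaction energy of 13.0 kcal/mol between the minima at the two ends of the path, in electronic energy at B3LYP-D3(BJ)/def2-SVP in the gas phase. On the same geometries the more reliable ωB97M-V/def2-TZVP gives this step a reaction energy of +23.2 kcal/mol.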